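`C=[C:9]1C=[C:4]1[CH:6]=[N+:3]=[C-:8]C`

A methylene group sits on C9 and an open cumulated chain sits on C4, the two atoms being neighbours in a three-membered ring: `C=[C:9]1C=[C:4]1[CH:6]=[N+:3]=[C-:8]C>>C=[C:9]1C=[C:4]=[CH:6][N:3]=[C:8]1C`. A carbon-carbon bond forms, a carbon-carbon bond breaks, a carbon-carbon single bond becomes a double bond and a carbon-nitrogen double bond becomes a single bond: this pattern the step shares with the other members of its class, steps that start from one molecule, all from a public data set, all recomputed at one level. For the class it counts which bonds change and which of them share an atom, nothing else in the molecule; no member has more than 9 non-hydrogen atoms. The reactant is a cyclopropene whose ring consists of C9, C4 and one unlabelled ring carbon, with the ring double bond running between that unlabelled carbon and C4. C9 bears no hydrogen and is joined to C4 by the single bond C9-C4. The chain on C4 begins at C6, which bears one hydrogen and is doubly bonded to N3. N3 carries a formal positive charge and is doubly bonded to the chain end C8, which carries a formal negative charge and a methyl group. The drawn molecule is neutral overall. In the step, the new bond C8-C9 forms between the chain end and the methylene-bearing ring carbon. C9-C4 breaks, and the three-membered ring opens. C6-C4 rises to a double bond. New in the product is a six-membered ring that contains N3 and carries no formal charges, with C4 as an allene centre between two double bonds and C8, still bearing its methyl group, bonded to C9. Both barriers count from the minimum at the reactant end of the path, at B3LYP-D3(BJ)/def2-SVP in the gas phase, with geometries and harmonic frequencies of that level; in this class one molecule passes through the saddle point. The energy that vibrations keep at absolute zero, the zero-point energy, differs between starting point and saddle point: that difference is added to the electronic barrier. With zero-point energy the barrier of this step reads 39.6 kcal/mol, in electronic energy 40.7 kcal/mol: they differ by the correction, -1.1 kcal/mol. -2.0 kcal/mol is the median correction over 35 of the class's steps, and -2.3 kcal/mol to -0.6 kcal/mol holds four in five of them; the step told here lies inside that range. To estimate a further step of this class, take 2.0 kcal/mol off its electronic barrier and expect to be within 1.4 kcal/mol, as for at least four in five counted steps. Checked on this step itself: 38.7 kcal/mol from the rule, 39.6 kcal/mol from the calculation, a distance of 0.9 kcal/mol, inside the margin.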